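Groups at the reacting atoms, straight off the drawing `C[CH:8]1OC(=O)[C:9]1=O.O=[C:6]=[O:1]>>C[CH:8]1OC(=O)[C:9](=O)[O:1][C:6]1=O`: C8 carries a methyl group, one hydrogen and the ring oxygen, while C9 is a ketone carbon whose neighbours are C8 and the ester carbonyl carbon. The left-hand molecule is a four-membered ring of C8, the ring oxygen, the ester carbon and C9, with the ketone and ester carbonyl groups on adjacent ring atoms. Its partner is carbon dioxide, with C6 as the central carbon and O1 as one of the two oxygens on it. The bonds that change in this step: a carbon-carbon bond forms, a carbon-oxygen bond forms, a carbon-carbon bond breaks and a carbon-oxygen double bond becomes a single bond; the members of its class, steps that start from two molecules, drawn from a public data set and recomputed here, share this pattern. Of a structure only the changing bonds, and which of them have an atom in common, decide on membership; 10 non-hydrogen atoms is the largest member's size.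

Now the labels, for my own later use. C8-C9, the ring bond between the methyl-bearing carbon and the ketone carbon, breaks. One carbon-oxygen double bond of carbon dioxide, C6-O1, is the one taken up: C6 bonds to C8, so C8-C6 forms, and O1 bonds to C9, so C9-O1 forms, while C6-O1 drops to a single bond. All four changes belong to the same step. At the saddle point the reacting atoms C8, C9, O1 and C6 form a ring of four atoms.

New in the product `C[CH:8]1OC(=O)[C:9](=O)[O:1][C:6]1=O` is a six-membered ring holding two ring oxygens. C8 now bears C6 where it bore C9. C9 now bears O1 where it bore C8, which makes it an anhydride carbon. C6 now bears C8 and O1 beside its one remaining double-bonded oxygen.

One level throughout, B3LYP-D3(BJ)/def2-SVP, geometries and harmonic frequencies included; 298.15 K, ideal gases at 1 atm each; in this class two molecules meet at the saddle point; each barrier is taken from the separated molecules. From electronic to Gibbs free energy a barrier adds three changes: zero-point energy, thermal enthalpy, and entropy times minus the temperature. This step's barrier goes from 57.7 kcal/mol in electronic energy to 67.7 kcal/mol in free energy: by +10.0 kcal/mol. +10.7 kcal/mol is the entropy term by itself: where two molecules moved and turned freely, one unit does so at the saddle point, and the rest has become vibration. Counted over 72 of the class's steps, the correction has a median of +13.2 kcal/mol; the middle four fifths reach from +11.1 kcal/mol to +15.2 kcal/mol; the step told here lies under that range. With 13.2 kcal/mol added, the electronic barrier met the barrier in free energy within 2.1 kcal/mol in at least four of five counted steps; the same serves for a further step of the class. For this step the sum is 70.9 kcal/mol, the computed barrier 67.7 kcal/mol: a gap of 3.2 kcal/mol, outside the margin.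

How often such an estimate holds was counted on some computed cases of the class; for further cases it may hold less often.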